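A: How high is the barrier when this amide turns?

B: Begin with the drawing. Here is the molecule: `c1c(Nc2ncnc3c2n[c:5]([NH:2][C:4](=[O:7])[CH:1]=[CH2:6])c(c3)OC)cc(Cl)c(F)c1`.

A: The moving part is C4-N2. C4 carries O7 and a vinyl group, C1-C6. N2 carries H2 and the ring carbon C5.

B: C5 belongs to a pyridine ring fused to a pyrimidine ring. On one side of C5 lies the ring nitrogen, and on the other side lies the carbon with the methoxy group. The pyrimidine ring holds an amino link to a phenyl ring with chlorine and fluorine on it.

A: How do you name the motion?

B: The motion is a rotation around the carbon-nitrogen bond of an N-aryl amide.

A: Where do the numbers come from?

B: The source of both geometries and energies is OrbMol v2, which is a neural network potential.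

A: The drawing leaves the shape open, with start and end drawn alike. Which group stands beside O7 at each point, and where do the groups on N2 go on the way?

B: At the start C5 stands on the side of O7, and at the end H2 does. The torsion O7-C4-N2-H2 runs from about 155° at the start to 57° in the transition state and to about 15° at the end. At the saddle point the torsion O7-C4-N2-C5 comes to -71°; it is about 5° at the start and about -175° at the end. At the transition state both groups on N2 lean toward O7, one on each face of the carbonyl plane.

A: Does the moving bond stretch, and does N2 keep its shape?

B: C4-N2 moves from 1.38 Å at the start to 1.46 Å at the transition state and to 1.38 Å at the end. At the start the angle sum at N2 is 354°, at the saddle point about 340°, at the end 359°.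

A: What happens at the vinyl end of the carbonyl?

B: At the saddle point C4-C1 stands at 1.48 Å; it is 1.49 Å at the start and 1.49 Å at the end. The departure from flat about C1-C4 reads about 5° at the transition state, against about 5° at the start and about 10° at the end.

A: Does the ring hold still about its link to the amide nitrogen?

B: A turn about N2-C5 comes with the motion.

A: What reference stands behind these calculations?

B: The potential approximates ωB97M-V in def2-TZVPD.

A: Now the energies. On what scale do we read them?

B: Barriers start from the starting form, as gas-phase electronic energy. The path makes a climb of 10.0 kcal/mol to the saddle point. One starting conformer lies behind the barrier.

A: Where does the step finish?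

B: The step ends 1.3 kcal/mol above its start. Read in reverse, the path holds a barrier of 8.7 kcal/mol for the way back.

A: Is there another route around C4-N2?

B: Only one of the two ways over the top was computed.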